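In `C/[N:5]=[CH:4]/[O:9][C:1](=O)c1cccc(C(F)(F)F)c1>>C[N:5]([CH:4]=[O:9])[C:1](=O)c1cccc(C(F)(F)F)c1`, a methyl group sits on N5, a single hydrogen on C4, and a carbonyl oxygen and an aryl ring on C1. As drawn, from left to right, this step is a Mumm rearrangement. The reactant `C/[N:5]=[CH:4]/[O:9][C:1](=O)c1cccc(C(F)(F)F)c1` is an acyl imidate. Its N5 has two neighbours: the methyl group and, through a double bond, C4. C4 also carries O9, and O9 joins C4 to C1 through two single bonds. C1 is the carbonyl carbon of an aroyl group, whose benzene ring bears a trifluoromethyl group meta to the ring carbon that holds C1. The product `C[N:5]([CH:4]=[O:9])[C:1](=O)c1cccc(C(F)(F)F)c1` is an imide. Its N5 has three neighbours: the methyl group, C4 and C1. Two carbonyl groups are bonded to this nitrogen. C4, with its hydrogen and O9, forms a formyl group, and C1, with its carbonyl oxygen and aryl ring, forms the aroyl group. On the product side, N5-C1 is the new bond and O9-C1 is gone: C1 passes from O9 to N5. C4-O9 rises to a double bond, and C4-N5 drops to a single bond. O9 ends with C4 as its one neighbour, as a carbonyl oxygen. The comparison is of electronic energies in the gas phase; the geometries come from B3LYP-D3(BJ)/def2-SVP and stay the same at both levels; each reaction energy is taken between the reactant and the product, each at its lowest located minimum. At B3LYP-D3(BJ)/def2-SVP this step's reaction energy is -18.2 kcal/mol; at ωB97M-V/def2-TZVP it is -16.4 kcal/mol: the reaction energy shifts by +1.8 kcal/mol. Within the class, over 147 counted steps, the shift has a median of +2.3 kcal/mol, eight of ten from +1.5 kcal/mol to +3.1 kcal/mol; among those counted, this step lies inside that span. As to a further step of the class, the class's rule gives that step's reaction energy at ωB97M-V/def2-TZVP as the one at B3LYP-D3(BJ)/def2-SVP plus 2.3 kcal/mol, with a margin of 0.8 kcal/mol, as far as that span reaches from the median; the margin is on the shift between the two levels alone, not on how accurate either level is. Applied to this step, the rule turns -18.2 kcal/mol into -15.9 kcal/mol (plus 2.3 kcal/mol), against -16.4 kcal/mol at ωB97M-V/def2-TZVP, 0.5 kcal/mol away, inside the margin.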